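The question is how high the barrier of the step `CC(=O)[C:3](C)=[N+:5]=[N-:7].C1COC([C:9]#[CH:6])O1>>CC(=O)[C@:3]1(C)[N:5]=[N:7][CH:6]=[C:9]1C1OCCO1` stands and what its transition state looks like.

On seeing the structures the forecaster reasoned that the acetyl group on C3 would drain electron density from that carbon and make the diazo compound sluggish. As drawn, from left to right, this step is a 1,3-dipolar cycloaddition of a diazo compound to an alkyne. Partner A is `CC(=O)[C:3](C)=[N+:5]=[N-:7]`, which bears C3, N5 and N7, and partner B is `[CH:6]#[C:9]C1OCCO1`, which bears C6 and C9.

The structures fix what has to happen. Two bonds form, C3-C9 and N7-C6, and they close a ring of five atoms: C3, N5, N7, C6 and C9. C3-N5 drops to a single bond, and C6-C9 drops from a triple to a double bond. In the product C3 carries a methyl group, an acetyl group, N5 and C9. C9 carries the acetal ring, and C6 carries a hydrogen.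

The forecaster expected C3 to be a hard centre to approach because it would end up with both a methyl and an acetyl group. It also expected the acetal ring on C9 to add to that difficulty, while C6 should meet N7 with ease. The forecaster concluded that the acetyl group and the acetal ring should both push the barrier up.

For the forming bonds, the forecaster assumed that the partners would be poorly polarized toward each other, so the two bonds should differ only modestly in their progress. The carbon-carbon bond should be somewhat tighter than the nitrogen-carbon bond because it would be the stronger bond and would involve the more nucleophilic end of the diazo group. The forecaster thought that the load on C3 would keep that bond from tightening too far. The forecaster expected a strongly exothermic step, since a ring and two sigma bonds would be made while only pi bonds would be spent. It reasoned that the transition state should therefore come early, with both forming bonds still long.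

Turning to the calculation, here the level is ωB97M-V/def2-TZVP//B3LYP-D3(BJ)/def2-SVP in the gas phase, energies are told in electronic energy and a barrier is measured from the complex of the two partners, save where something else is named. The path runs in one stage, and the saddle point has a single imaginary frequency of 452i cm-1. In the transition state the acetyl carbonyl group is s-trans to the C3-N5 bond, and the reacting atoms form a ring of five atoms.

The height of the saddle point comes first. The calculation gives a barrier of 20.6 kcal/mol above the complex of the two partners, in electronic energy at ωB97M-V/def2-TZVP//B3LYP-D3(BJ)/def2-SVP in the gas phase. The blind forecast of 20.5 kcal/mol for the barrier in electronic energy above the complex of the two partners at ωB97M-V/def2-TZVP//B3LYP-D3(BJ)/def2-SVP in the gas phase proved 0.1 kcal/mol too low, which counts as a hit. Over the whole step the computed energy change is a reaction energy of -46.9 kcal/mol between the minima at the two ends of the path, in electronic energy at ωB97M-V/def2-TZVP//B3LYP-D3(BJ)/def2-SVP in the gas phase.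

Next comes the geometry of the saddle point. The optimised structure has C3-C9 measuring 2.28 Å at the transition state. The forecast of 2.25 Å for C3-C9 proved 0.03 Å too short, which counts as a hit. The same structure has N7-C6 measuring 2.20 Å. The forecast of 2.38 Å for N7-C6 proved 0.18 Å too long. The guess that the carbon-carbon bond would be tighter than the nitrogen-carbon bond did not hold. The finished ring has C3-C9 measuring 1.50 Å at the product end of the path and N7-C6 measuring 1.42 Å. In the motion across the saddle point, C3-C9 makes up 53% of the stretching of the two forming bonds in the imaginary mode, and N7-C6 makes up 47% of the stretching of the two forming bonds in the imaginary mode.

The electronic picture needs its convention: bond orders are Wiberg bond orders in the IAO basis and charges are IAO charges, at B3LYP-D3(BJ)/def2-SVP. Charge passes between the two molecules, and partner A has given up 0.08 e of charge at the transition state, while partner B has taken up 0.08 e of charge at the transition state. The bonds of the diazo group and the alkyne show a bond order of 1.24 for C3-N5 at the transition state, a bond order of 2.52 for C9-C6 and a bond order of 2.27 for N5-N7. The forming bonds show a bond order of 0.28 for C3-C9 and a bond order of 0.31 for N7-C6.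

How far have these two bonds come? On average the two forming bonds stand at 28% of their change in bond order. On the position of the saddle point along the path, the blind forecast that the transition state would be early holds: the transition state is early.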